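In `CC[C:7]#[N+:4][C-:6](C)[CH:2]=[CH2:9]>>CC[C:7]1=[N:4][C:6](C)=[CH:2][CH2:9]1` the bond to be made is C7-C9, and no bond has to be broken outright. C7-N4 drops from a triple to a double bond, C2-C9 drops to a single bond, and C6-C2 rises to a double bond. The step drawn here, read from left to right, is a 1,5-electrocyclisation of a C-vinyl nitrile ylide.

What sits on the reacting atoms? An ethyl group stands on C7, a methyl group on C6 and one hydrogen on C2, and C9 is a methylene end. As drawn, N4 bears the positive formal charge and C6 the negative one, and the product is drawn with no formal charges. The chain runs C7, N4, C6, C2, C9, so joining its two ends closes the ring. The product holds a five-membered ring.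

A drawing shows the two ends of a step and nothing between them. Before any energy is worth asking for, the geometry has to be pinned down. How far apart do C7 and C9 stand at the transition state? How far have the other bonds moved by then? Do the changes come in one stage or in several?

By bond order is meant the Wiberg bond order in the IAO basis, by charge the IAO charge, at B3LYP-D3(BJ)/def2-SVP. The path runs through C7-C9 at 2.44 Å at the transition state and ends with C7-C9 at 1.51 Å at the product end of the path. And how far has the new bond come at that distance? The calculation finds a bond order of 0.32 for C7-C9 at the transition state, and C7-C9 stands at 25% of its change in bond order.

What of C6-N4, drawn single on both sides of the arrow, and of C2-C9 and C6-C2? The same structure shows a bond order of 1.36 for C6-N4, a bond order of 1.58 for C2-C9 and a bond order of 1.32 for C6-C2. Where on the way from reactant to product does this structure lie? The saddle point is early, and along the path the bonds change in one stage.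

Does charge gather at either end of the new bond on the way there? One end carries a charge of -0.05 e on C7 at the reactant end of the path and a charge of 0.04 e on C7 at the transition state. The other carries a charge of -0.31 e on C9 at the reactant end of the path and a charge of -0.32 e on C9 at the transition state.

That leaves the price of the step. What follows is free energy (harmonic, 1 atm) at PBE0-D3(BJ)/def2-SVP on geometries from B3LYP-D3(BJ)/def2-SVP in the gas phase, with each barrier counted from the minimum at the reactant end of the path, wherever nothing else is named. How high is the climb? It comes out as an 11.7 kcal/mol barrier above the minimum at the reactant end of the path, in free energy (harmonic, 1 atm) at PBE0-D3(BJ)/def2-SVP//B3LYP-D3(BJ)/def2-SVP in the gas phase. And where does the step end? The ring closes with a reaction energy of -45.8 kcal/mol between the minima at the two ends of the path, in free energy (harmonic, 1 atm) at PBE0-D3(BJ)/def2-SVP//B3LYP-D3(BJ)/def2-SVP in the gas phase.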